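How high a barrier stands in front of this step? The reaction as drawn: `c1c(S(=O)(N2CCCC2)=O)cc(c([c:4]1)N(C(=O)c1n(C)nc(C(F)(F)F)c1)C[CH:3]=[CH2:9])N>>C(F)(F)(F)c1cc(C(N2C[CH:3][CH2:9][c:4]3cc(S(N4CCCC4)(=O)=O)cc(N)c32)=O)n(C)n1`.

Left side first. C4 is an aryl carbon carrying the unpaired electron, and one of its ring neighbours bears the amide nitrogen. That nitrogen holds two things: the carbonyl of the pyrazole acyl group and the allyl chain, which runs from a methylene to C3 and then to the terminal C9. C3 and C9 share the double bond. The nitrogen-bearing ring carbon has an amino group on its other neighbour, and a sulfonyl group with a pyrrolidine ring stands opposite it in the aryl ring.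

Now the right side. C9-C4 is a new bond, C9-C3 turns into a single bond, and C3 carries the unpaired electron. So a ring closes through the nitrogen, the methylene, C3, C9, C4 and the aryl carbon that bears the nitrogen.

The reaction is a six-membered ring closure by an aryl radical on an allyl group.

Open questions for me: how close are C9 and C4 at the saddle point, and how long is C9-C3 there? The optimised transition state has C9-C4 of length 2.34 Å at the saddle and a C9-C3 distance of 1.34 Å in the transition structure. Next to that, the reactant has C9-C3 of length 1.32 Å at the reactant end. The product has C9-C4 of length 1.51 Å at the path's end and a C9-C3 distance of 1.49 Å at the product end of the path.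

Convention for the energies: counting starts at the starting minimum, with gas-phase electronic energy. The source of the structures and energies is OrbMol v2, a neural network potential.

So how high is it, and where does the step come out? The computation shows a barrier of 4.2 kcal/mol. For the whole step it has a reaction energy that comes to -39.9 kcal/mol between the path's two minima. One starting conformer lies behind the barrier. The potential imitates ωB97M-V in def2-TZVPD.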